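`C[O:1][C:2][CH2:3]C1CCCC1`

The carbene carbon C2 carries a methoxy group, attached through O1, and a single bond to C3. C3 bears the cyclopentyl ring and two hydrogens, one of them named H3. The reaction as drawn is `C[O:1][C:2][CH2:3]C1CCCC1>>C[O:1]/[CH:2]=[CH:3]\C1CCCC1`. As drawn, from left to right, this step is a 1,2-shift of hydrogen in a singlet carbene. H3 moves from C3 to C2: the H3-C3 bond breaks and the H3-C2 bond forms in the same step. C3-C2 gains double-bond character, and the drawn product carries the methoxy group on one end of that double bond and the cyclopentyl ring on the other. The five-membered ring and the methyl group keep their bonds as drawn on both sides.

Three questions stand open. How high is the barrier of this shift? From which point is it counted? How far does the number move with the level of theory and with the medium?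

The level is ωB97M-V/def2-TZVP//B3LYP-D3(BJ)/def2-SVP in the gas phase, the energies are given in electronic energy and a barrier is counted from the reactant at its lowest located minimum, unless something else is named. For the shift of H3 the calculation arrives at a barrier that comes to 21.5 kcal/mol in electronic energy above the reactant at its lowest located minimum at ωB97M-V/def2-TZVP//B3LYP-D3(BJ)/def2-SVP in the gas phase. A second starting point is the minimum at the reactant end of the path, a zero of its own. From there the saddle point has a barrier that comes to 21.5 kcal/mol in electronic energy above the minimum at the reactant end of the path at ωB97M-V/def2-TZVP//B3LYP-D3(BJ)/def2-SVP in the gas phase.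

The next question concerns the level of theory. Level after level on the same structures (the saddle point and the minima on both sides, from B3LYP-D3(BJ)/def2-SVP), the barrier in electronic energy above the reactant at its lowest located minimum in the gas phase reads 20.5 kcal/mol at B3LYP-D3(BJ)/def2-SVP, 20.9 kcal/mol at M06-2X/6-311+G(d,p), 22.8 kcal/mol at M06-2X/6-31G(d), 21.4 kcal/mol at ωB97X-D/6-311+G(d,p) and 21.5 kcal/mol at ωB97M-V/def2-TZVP. Each of these values can also be set beside the value from the level of the geometries. In the first comparison, from B3LYP-D3(BJ)/def2-SVP to M06-2X/6-311+G(d,p)//B3LYP-D3(BJ)/def2-SVP the barrier, counted from the reactant at its lowest located minimum, moves by 0.4 kcal/mol: the two values count as about the same; both barriers are in electronic energy in the gas phase. In the second, from B3LYP-D3(BJ)/def2-SVP to M06-2X/6-31G(d)//B3LYP-D3(BJ)/def2-SVP the barrier, counted from the reactant at its lowest located minimum, rises by 2.3 kcal/mol; both barriers are in electronic energy in the gas phase. In the third, from B3LYP-D3(BJ)/def2-SVP to ωB97X-D/6-311+G(d,p)//B3LYP-D3(BJ)/def2-SVP the barrier, counted from the reactant at its lowest located minimum, moves by 0.9 kcal/mol: the two values count as about the same; both barriers are in electronic energy in the gas phase.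

The medium comes last, with four continuum treatments set beside the gas phase. For the first of them, the barrier, counted from the reactant at its lowest located minimum, moves by 0.0 kcal/mol on the way from the gas phase into a conductor-like polarizable continuum model of toluene, at B3LYP-D3(BJ)/def2-SVP, in electronic energy: the two values count as about the same. For the second, the barrier, counted from the reactant at its lowest located minimum, moves by 0.6 kcal/mol on the way from the gas phase into the SMD (solvation model based on density) continuum model of toluene, at B3LYP-D3(BJ)/def2-SVP, in electronic energy: the two values count as about the same. For the third, the barrier, counted from the reactant at its lowest located minimum, moves by 0.1 kcal/mol on the way from the gas phase into a conductor-like polarizable continuum model of acetonitrile, at B3LYP-D3(BJ)/def2-SVP, in electronic energy: the two values count as about the same. For the fourth, the barrier, counted from the reactant at its lowest located minimum, moves by 0.6 kcal/mol on the way from the gas phase into the SMD (solvation model based on density) continuum model of acetonitrile, at B3LYP-D3(BJ)/def2-SVP, in electronic energy: the two values count as about the same.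

What remains is where the step leads. The step has a reaction energy of -42.3 kcal/mol in electronic energy between the minima at the two ends of the path at B3LYP-D3(BJ)/def2-SVP in the gas phase. The shift shows a reaction energy of -38.9 kcal/mol in electronic energy between the minima at the two ends of the path at ωB97M-V/def2-TZVP//B3LYP-D3(BJ)/def2-SVP in the gas phase.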